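Exam question: when `[O-:3][N+:2]#[C:9]Cl` meets `[CH2:7]=[CH:1]C(=O)OCC#N`, two orientations are open; what does each one make, how far have its new bonds come at its transition state, and how high is its barrier?

The bonds change in a ring of five atoms: C9, N2 and O3 from `Cl[C:9]#[N+:2][O-:3]`, C1 and C7 from `N#CCOC(=O)[CH:1]=[CH2:7]`. The chlorine stands on C9, which is bonded to N2, and N2 is bonded to O3. The ester group stands on C1, and C7 is the methylene end of the double bond; the alcohol part of the ester ends in a cyano group. The two ends of the three-atom chain, C9 and O3, each need a partner among C1 and C7, and there are exactly two ways to pair them.

On the substituted carbon at carbon path, C9-C1 forms and O3-C7 forms: `Cl[C:9]#[N+:2][O-:3].N#CCOC(=O)[CH:1]=[CH2:7]>>N#CCOC(=O)[C@@H:1]1[C:9](Cl)=[N:2][O:3][CH2:7]1`. The carbon that bears the ester group ends up bonded to the carbon that bears chlorine, and the ring of `N#CCOC(=O)[C@H:1]1[CH2:7][O:3][N:2]=[C:9]1Cl` runs C1, C9, N2, O3, C7. On the substituted carbon at oxygen path, C9-C7 forms and O3-C1 forms: `Cl[C:9]#[N+:2][O-:3].N#CCOC(=O)[CH:1]=[CH2:7]>>N#CCOC(=O)[C@H:1]1[O:3][N:2]=[C:9](Cl)[CH2:7]1`. Here the carbon that bears the ester group ends up bonded to oxygen, and the ring of `N#CCOC(=O)[C@@H:1]1[CH2:7][C:9](Cl)=[N:2][O:3]1` runs C1, O3, N2, C9, C7. The other changes are common to the two paths: in each, C1-C7 drops to a single bond and C9-N2 drops to a double bond. Each product is a five-membered ring with one carbon-nitrogen double bond, its ring oxygen bonded to its ring nitrogen, and the chlorine remains on C9.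

Three things are open. How far has each new bond come at each transition state? How high is each barrier? What separates the two transition states?

The new bonds come next, and bond orders are Wiberg bond orders in the IAO basis, at B3LYP-D3(BJ)/def2-SVP. Take the pairing of C9 with C1 and O3 with C7: C9-C1 has made 24% of its change in bond order at the transition state of the substituted carbon at carbon path, and O3-C7 has made 27% of its change in bond order. Is one of these two bonds in front of the other? At the transition state of the substituted carbon at carbon path, O3-C7 and C9-C1 are about equally far along. Now the other pairing, C9 with C7 and O3 with C1: C9-C7 has made 26% of its change in bond order at the transition state of the substituted carbon at oxygen path, and O3-C1 has made 17% of its change in bond order.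

The heights of the two transition states are the next question. What follows is electronic energy at ωB97M-V/def2-TZVP on geometries from B3LYP-D3(BJ)/def2-SVP in the gas phase wherever nothing else is named, with each barrier counted from the separated molecules. In the calculation, the barrier in electronic energy above the separated molecules at ωB97M-V/def2-TZVP//B3LYP-D3(BJ)/def2-SVP in the gas phase on the substituted carbon at carbon path, 6.5 kcal/mol, and that on the substituted carbon at oxygen path, 5.8 kcal/mol, are about the same. As a single gap, the barrier in electronic energy above the separated molecules at ωB97M-V/def2-TZVP//B3LYP-D3(BJ)/def2-SVP in the gas phase of the substituted carbon at oxygen path and that of the substituted carbon at carbon path lie 0.7 kcal/mol apart, which counts as about the same. On the choice between the two pairings, the substituted carbon at oxygen path and the substituted carbon at carbon path lie too close to name a winner.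

Turn now to the two transition states themselves. Where does each stand on the way from the separate molecules to the ring? The transition state is early in both paths. How do the forming bonds compare in the share of change they have made? The mean share of their change in bond order that the two forming bonds have made at the transition state of the substituted carbon at carbon path, 25%, and that at the transition state of the substituted carbon at oxygen path, 21%, are about the same. And how evenly do the two new bonds advance within each path? The synchronicity at the transition state of the substituted carbon at oxygen path, 0.78, is smaller than that at the transition state of the substituted carbon at carbon path, 0.94.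

The two rings differ in the atom to which C1 is bonded, and the reaction energy is the quantity to ask about there. The reaction energy in electronic energy between the separate, relaxed molecules of the two sides at ωB97M-V/def2-TZVP//B3LYP-D3(BJ)/def2-SVP in the gas phase on the substituted carbon at carbon path, -55.6 kcal/mol, is higher than that on the substituted carbon at oxygen path, -56.9 kcal/mol. One other pair of barriers remains, for the reader to set beside the first pair: the barrier in electronic energy above the separated molecules at B3LYP-D3(BJ)/def2-SVP in the gas phase on the substituted carbon at carbon path, 1.4 kcal/mol, and that on the substituted carbon at oxygen path, 1.0 kcal/mol, are about the same.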